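The question: what is the barrier of this single saddle point, and what becomes of that number at other levels of theory?

As drawn, `CC(C)(C)/[CH:6]=[CH:9]/[CH2:8][O:5][C:4](C)=[NH:2]>>CC(C)(C)[C@H:6]([NH:2][C:4](C)=[O:5])[CH:9]=[CH2:8]` starts from a chain with a tert-butyl group on C6. C6 is double-bonded to C9, and C9 is joined to the methylene carbon C8, which carries O5. O5 sits on C4, and C4 bears a methyl group and a double bond to N2, which has one hydrogen. In the product, C6 carries the tert-butyl group, N2 and a vinyl group made of C9 and C8, while C4 bears the methyl group, N2 and O5.

Reading across the arrow, N2-C6 forms and O5-C8 breaks. In the same step C4-O5 rises to a double bond and N2-C4 drops to a single bond. C8-C9 rises to a double bond and C9-C6 drops to a single bond. At the saddle point the reacting atoms form a ring of six atoms, in a chair shape.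

As drawn, from left to right, this step is a [3,3]-sigmatropic rearrangement of an allylic imidate to an amide (the Overman type).

Three things are open. How high is the barrier? How does it change when the same structures are taken to other levels? Where does the step lead?

Unless something else is named, an energy here is an electronic energy at ωB97M-V/def2-TZVP on geometries from B3LYP-D3(BJ)/def2-SVP in the gas phase and a barrier is counted from the reactant at its lowest located minimum.

The calculation gives this saddle point a barrier of 39.9 kcal/mol above the reactant at its lowest located minimum, in electronic energy at ωB97M-V/def2-TZVP//B3LYP-D3(BJ)/def2-SVP in the gas phase.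

What do other levels make of the same geometries? One set of structures, the saddle point and the minima on both sides as optimised at B3LYP-D3(BJ)/def2-SVP, gives a barrier in electronic energy above the reactant at its lowest located minimum in the gas phase of 35.2 kcal/mol at B3LYP-D3(BJ)/def2-SVP, 38.0 kcal/mol at B3LYP/6-31G(d), 34.3 kcal/mol at B3LYP-D3(BJ)/6-31G(d), 39.6 kcal/mol at ωB97X-D/6-311+G(d,p) and 39.9 kcal/mol at ωB97M-V/def2-TZVP.

Each value can also be held against the level that produced the geometries. In the first comparison, from B3LYP-D3(BJ)/def2-SVP to B3LYP/6-31G(d)//B3LYP-D3(BJ)/def2-SVP the barrier, counted from the reactant at its lowest located minimum, rises by 2.8 kcal/mol; both barriers are in electronic energy in the gas phase. In the second, from B3LYP-D3(BJ)/def2-SVP to B3LYP-D3(BJ)/6-31G(d)//B3LYP-D3(BJ)/def2-SVP the barrier, counted from the reactant at its lowest located minimum, moves by 0.9 kcal/mol: the two values count as about the same; both barriers are in electronic energy in the gas phase. In the third, from B3LYP-D3(BJ)/def2-SVP to ωB97X-D/6-311+G(d,p)//B3LYP-D3(BJ)/def2-SVP the barrier, counted from the reactant at its lowest located minimum, rises by 4.4 kcal/mol; both barriers are in electronic energy in the gas phase.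

That leaves the end of the path. The step has a reaction energy that comes to -13.1 kcal/mol between the minima at the two ends of the path, in electronic energy at ωB97M-V/def2-TZVP//B3LYP-D3(BJ)/def2-SVP in the gas phase. The same path has a reaction energy that comes to -15.3 kcal/mol between the minima at the two ends of the path, in electronic energy at B3LYP-D3(BJ)/def2-SVP in the gas phase.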